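What the forecaster could see were the structures, the bonds that change, the level, the medium and the quantities asked for; what it could not see was any number of the calculation. The step as drawn is `C[C:8]1=[CH:2][CH2:3][CH:6]=[C:7](c2ccco2)[CH2:11]1>>C[c:8]1[cH:2][cH:3][cH:6][c:7](-c2ccco2)[cH:11]1.[H][H]`. The step drawn here, read from left to right, is a loss of dihydrogen from a cyclohexa-1,4-diene to an arene.

The structures can be read directly. The reactant has a ring of six carbons, running C8, C2, C3, C6, C7 and C11. Double bonds are drawn between C8 and C2 and between C7 and C6. C8 carries the methyl group and C7 carries the furyl group. C3 and C11 stand opposite each other across the ring, and neither has a double bond in the drawing. C3 lies between C2 and C6, while C11 lies between C8 and C7. H3 sits on C3 and H11 on C11, and each of these two carbons has a second hydrogen that stays on the ring. Two bonds break, H3-C3 and C11-H11, and one forms, H3-H11. The ring of the product is drawn as an arene that keeps both of its substituents.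

From this starting point the forecaster pictured both carbon-hydrogen bonds stretching while H3-H11 formed in a single transition state with no intermediate. It reasoned that the barrier would come from two strong carbon-hydrogen bonds loosening at once. The compensating H3-H11 bond would be only partly made at the saddle point. The forecaster judged that the parent system would give the scale of the barrier and that the substituents would change it only modestly. The forecaster mistakenly expected the furyl group on C7 to delocalize any partial radical or charge character at C11, though such character would spread to C2 and C6, not to C7 or its furyl group. It concluded that C11-H11 should be slightly more advanced in breaking than H3-C3. The forecaster expected stretched lengths of similar size for both bonds, with C11-H11 marginally longer. The forecaster judged the motion to be essentially synchronous and expected a central transition state.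

The energies come next. Barriers are counted from the reactant at its lowest located minimum; unless something else is named they are given in free energy (harmonic, 1 atm), in the gas phase, at B3LYP-D3(BJ)/def2-TZVP//B3LYP-D3(BJ)/def2-SVP. Across the step the calculation gives a -16.1 kcal/mol reaction energy in free energy (harmonic, 1 atm) between the separate, relaxed molecules of the two sides at B3LYP-D3(BJ)/def2-TZVP//B3LYP-D3(BJ)/def2-SVP in the gas phase. The path to the products passes over a barrier in free energy (harmonic, 1 atm) above the reactant at its lowest located minimum at B3LYP-D3(BJ)/def2-TZVP//B3LYP-D3(BJ)/def2-SVP in the gas phase that comes to 44.0 kcal/mol. The blind forecast of 44.0 kcal/mol for the barrier in free energy (harmonic, 1 atm) above the reactant at its lowest located minimum at B3LYP-D3(BJ)/def2-TZVP//B3LYP-D3(BJ)/def2-SVP in the gas phase was exactly right, which counts as a hit.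

The geometry of the saddle point is the next question. For the bond on the C3 side the optimised structures have H3-C3 measuring 1.11 Å at the reactant end of the path and H3-C3 measuring 1.51 Å at the transition state. The forecast of 1.48 Å for H3-C3 was 0.03 Å too short, which counts as a hit. On the C11 side the calculation has C11-H11 measuring 1.11 Å at the reactant end of the path and C11-H11 measuring 1.49 Å at the transition state. The forecast of 1.51 Å for C11-H11 was 0.02 Å too long, which counts as a hit. H3-C3 at the transition state, 1.51 Å, and C11-H11, 1.49 Å, are about the same. The contact between the two departing hydrogens shows H3-H11 measuring 1.03 Å at the transition state, beside H3-H11 measuring 0.76 Å at the product end of the path.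

Electronic structure comes after the distances. By bond order is meant the Wiberg bond order in the IAO basis, by charge the IAO charge, at B3LYP-D3(BJ)/def2-SVP. The three bonds drawn as changing show a bond order of 0.45 for H3-C3 at the transition state, a bond order of 0.47 for C11-H11 and a bond order of 0.43 for H3-H11. The ring bonds at C3 have a bond order of 1.19 for C3-C2 and a bond order of 1.21 for C3-C6. Those at C11 have a bond order of 1.17 for C8-C11 and a bond order of 1.16 for C11-C7. The two ring bonds drawn double in the reactant have a bond order of 1.67 for C2-C8 and a bond order of 1.59 for C7-C6. The departing hydrogens can be followed by charge as well. H3 has 0.13 e on H3 at the reactant end of the path and 0.03 e on H3 at the transition state. H11 has 0.14 e on H11 at the reactant end of the path and 0.04 e on H11 at the transition state.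

Progress along the path is the remaining matter. H3-H11 has made 43% of its change in bond order. H3-C3 has made 52% of its change in bond order, and C11-H11 has made 50% of its change in bond order. At the transition state, H3-C3 and C11-H11 are about equally far along. Along the path H3-C3 and C11-H11 change together, and the path runs in one stage. The calculation also assigns a synchronicity of 0.94 at the transition state. The three forming and breaking bonds have made 48% of their change in bond order on average at the transition state. Where, then, does the saddle point stand between the two ends? The blind forecast that the transition state would be central holds: this is a central transition state.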